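Read from the drawing, the reaction `C/[CH:5]=[CH:8]/[CH:9]=[CH2:3].FC(F)C[CH:6]=[O:2]>>C[C@@H:5]1[CH:8]=[CH:9][CH2:3][C@H:6](CC(F)F)[O:2]1` puts a methyl group on C5, one end of the four-carbon chain C5, C8, C9, C3, and leaves the other end, C3, a plain methylene end. On the aldehyde, C6 bears a hydrogen and a methylene link to a difluoromethyl group. As drawn, from left to right, this step is a hetero-Diels-Alder reaction of a diene with a heterodienophile. C3-C6 and C5-O2 form, C6-O2 drops to a single bond, C9-C8 rises to a double bond, and C3-C9 and C8-C5 each drop to a single bond. The six-membered ring of the product closes in this way. The reacting atoms make up a ring of six atoms at the transition state, which is endo.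

The forecaster reasoned that the aldehyde had to pull the diene along by its own electron-poor character. It thought that the difluoromethyl group would help a little by withdrawing electrons through the chain. It argued that a carbonyl group was a poor partner compared with an alkene because its pi bond was strong and polar. The barrier should clearly exceed that of an ordinary all-carbon cycloaddition. The forecaster reasoned that two pi bonds were traded for two sigma bonds. It expected the strong carbon-oxygen pi bond to hold the energy release back.

What, then, does the number for the barrier refer to? In what follows, energies are given in electronic energy at ωB97M-V/def2-TZVP//B3LYP-D3(BJ)/def2-SVP in the gas phase and a barrier is counted from the separated molecules, unless something else is named. The calculation finds a 21.6 kcal/mol barrier in electronic energy above the separated molecules at ωB97M-V/def2-TZVP//B3LYP-D3(BJ)/def2-SVP in the gas phase. The blind forecast of 27.0 kcal/mol for the barrier in electronic energy above the separated molecules at ωB97M-V/def2-TZVP//B3LYP-D3(BJ)/def2-SVP in the gas phase lies 5.4 kcal/mol over the calculated value.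

The first thing to vary is the starting point of the count. The complex of the two partners offers a second zero, and from it the saddle point stands at a 22.7 kcal/mol barrier in electronic energy above the complex of the two partners at ωB97M-V/def2-TZVP//B3LYP-D3(BJ)/def2-SVP in the gas phase. Counted from the complex of the two partners the barrier in electronic energy at B3LYP-D3(BJ)/def2-SVP in the gas phase is 3.4 kcal/mol higher than counted from the separated molecules. The depth of the complex is no sharp number here: in a double-zeta basis close partners borrow each other's basis functions, and that lowers both the complex and the transition state by a few kcal/mol against the separated molecules.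

The next thing to vary is the method, with the geometries held fixed. Level after level on the same structures (the saddle point and the minima on both sides, from B3LYP-D3(BJ)/def2-SVP), the barrier in electronic energy above the separated molecules in the gas phase reads 15.5 kcal/mol at B3LYP-D3(BJ)/def2-SVP, 17.4 kcal/mol at PBE0-D3(BJ)/def2-TZVP, 20.8 kcal/mol at ωB97X-D/6-311+G(d,p) and 21.6 kcal/mol at ωB97M-V/def2-TZVP. Two of these readings also stand as shifts: set against B3LYP-D3(BJ)/def2-SVP, PBE0-D3(BJ)/def2-TZVP//B3LYP-D3(BJ)/def2-SVP raises the barrier, counted from the separated molecules, by 1.9 kcal/mol; both barriers are in electronic energy in the gas phase. Likewise, set against B3LYP-D3(BJ)/def2-SVP, ωB97X-D/6-311+G(d,p)//B3LYP-D3(BJ)/def2-SVP raises the barrier, counted from the separated molecules, by 5.3 kcal/mol; both barriers are in electronic energy in the gas phase.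

Continuum solvent models come last. At B3LYP-D3(BJ)/def2-SVP, in electronic energy, a conductor-like polarizable continuum model of acetonitrile in place of the gas phase raises the barrier, counted from the separated molecules, by 2.5 kcal/mol, and at B3LYP-D3(BJ)/def2-SVP, in electronic energy, the SMD (solvation model based on density) continuum model of acetonitrile in place of the gas phase raises the barrier, counted from the separated molecules, by 2.6 kcal/mol. With the second solvent, at B3LYP-D3(BJ)/def2-SVP, in electronic energy, a conductor-like polarizable continuum model of toluene in place of the gas phase raises the barrier, counted from the separated molecules, by 1.4 kcal/mol, and at B3LYP-D3(BJ)/def2-SVP, in electronic energy, the SMD (solvation model based on density) continuum model of toluene in place of the gas phase raises the barrier, counted from the separated molecules, by 1.4 kcal/mol.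

There remains the question of where the step leads. The path has a reaction energy that comes to -24.1 kcal/mol in electronic energy between the minima at the two ends of the path at ωB97M-V/def2-TZVP//B3LYP-D3(BJ)/def2-SVP in the gas phase. It also has a reaction energy that comes to -21.1 kcal/mol in electronic energy between the minima at the two ends of the path at B3LYP-D3(BJ)/def2-SVP in the gas phase. The two sides show a reaction energy that comes to -31.6 kcal/mol in electronic energy between the separate, relaxed molecules of the two sides at ωB97M-V/def2-TZVP//B3LYP-D3(BJ)/def2-SVP in the gas phase. The blind forecast of -17.0 kcal/mol for the reaction energy in electronic energy between the separate, relaxed molecules of the two sides at ωB97M-V/def2-TZVP//B3LYP-D3(BJ)/def2-SVP in the gas phase lies 14.6 kcal/mol over the calculated value.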